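Which groups stand at the reacting atoms? The ring of `N#CC[N:4]1[C:9](=[O:5])[C:1](=[O:10])[CH:2]=[C:6]1c1ccccc1` has five atoms. N4 carries a cyanomethyl group, C6 carries a phenyl group, and C9 and C1 are adjacent carbonyl carbons.

What does the step do to them? The reaction as drawn is `N#CC[N:4]1[C:9](=[O:5])[C:1](=[O:10])[CH:2]=[C:6]1c1ccccc1>>N#CC/[N:4]=[C:6](\c1ccccc1)[CH:2]=[C:1]=[O:10].[C-:9]#[O+:5]`. As drawn, from left to right, this step is a loss of carbon monoxide from a pyrrole-2,3-dione to an imidoylketene. N4-C9 and C9-C1 break, and C9 leaves with O5 as carbon monoxide. N4-C6 rises to a double bond, C2-C6 drops to a single bond, C1-C2 rises to a double bond, and C9-O5 rises to a triple bond.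

What might the structures promise? From the structures one would expect the lone pair of N4 to push electron density toward C9. The forecaster reasoned that breaking C9-C1 would relieve the repulsion between the two carbonyls. It expected the cyanomethyl group to reduce that push slightly. The forecaster expected the phenyl group on C6 to stabilise the developing imine. For the overall energy, the forecaster reasoned that the triple bond of carbon monoxide and the opening of the ring would favour the products. It expected the two single bonds spent and the ketene formed to cost more, with the step uphill in electronic energy.

How high is the barrier? Energies are given in electronic energy at ωB97M-V/def2-TZVP//B3LYP-D3(BJ)/def2-SVP in the gas phase, unless something else is named, and a barrier is counted from the reactant at its lowest located minimum. The calculation finds a 41.2 kcal/mol barrier in electronic energy above the reactant at its lowest located minimum at ωB97M-V/def2-TZVP//B3LYP-D3(BJ)/def2-SVP in the gas phase. The blind forecast of 35.0 kcal/mol for the barrier in electronic energy above the reactant at its lowest located minimum at ωB97M-V/def2-TZVP//B3LYP-D3(BJ)/def2-SVP in the gas phase was 6.2 kcal/mol too low.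

What becomes of that number in other kinds of energy? Zero-point energy comes first, with a 37.8 kcal/mol barrier in electronic energy with zero-point energy above the reactant at its lowest located minimum at ωB97M-V/def2-TZVP//B3LYP-D3(BJ)/def2-SVP in the gas phase. As a shift, going from electronic energy to electronic energy with zero-point energy at B3LYP-D3(BJ)/def2-SVP in the gas phase lowers the barrier, counted from the reactant at its lowest located minimum, by 3.4 kcal/mol. Enthalpy brings a 38.6 kcal/mol barrier in enthalpy above the reactant at its lowest located minimum at ωB97M-V/def2-TZVP//B3LYP-D3(BJ)/def2-SVP in the gas phase. On the same footing, going from electronic energy to enthalpy at B3LYP-D3(BJ)/def2-SVP in the gas phase lowers the barrier, counted from the reactant at its lowest located minimum, by 2.6 kcal/mol. Free energy then stands at a 36.6 kcal/mol barrier in free energy (harmonic, 1 atm) above the reactant at its lowest located minimum at ωB97M-V/def2-TZVP//B3LYP-D3(BJ)/def2-SVP in the gas phase. Its shift is plain too: going from electronic energy to free energy (harmonic, 1 atm) at B3LYP-D3(BJ)/def2-SVP in the gas phase lowers the barrier, counted from the reactant at its lowest located minimum, by 4.6 kcal/mol.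

The treatment of low modes after Grimme places each vibration's entropy between that of a harmonic oscillator and that of a free rotor, nearer the rotor the softer the vibration, and keeps zero-point energy and enthalpy harmonic. This treatment yields a 36.9 kcal/mol barrier in free energy (low modes after Grimme, 1 atm) above the reactant at its lowest located minimum at ωB97M-V/def2-TZVP//B3LYP-D3(BJ)/def2-SVP in the gas phase. The standard state comes last, with a 36.6 kcal/mol barrier in free energy (harmonic, 1 M) above the reactant at its lowest located minimum at ωB97M-V/def2-TZVP//B3LYP-D3(BJ)/def2-SVP in the gas phase. The same change under the low-mode treatment yields a 36.9 kcal/mol barrier in free energy (low modes after Grimme, 1 M) above the reactant at its lowest located minimum at ωB97M-V/def2-TZVP//B3LYP-D3(BJ)/def2-SVP in the gas phase.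

Does the level of theory move the barrier on the same geometries? The barrier in electronic energy above the reactant at its lowest located minimum in the gas phase, always with the saddle point and the minima on both sides as optimised at B3LYP-D3(BJ)/def2-SVP, comes to 43.4 kcal/mol at B3LYP-D3(BJ)/def2-SVP, 43.1 kcal/mol at M06-2X/6-31G(d), 41.1 kcal/mol at M06-2X/def2-TZVP, 49.2 kcal/mol at ωB97X-D/def2-SVP and 41.2 kcal/mol at ωB97M-V/def2-TZVP. Step by step, going from B3LYP-D3(BJ)/def2-SVP to M06-2X/6-31G(d)//B3LYP-D3(BJ)/def2-SVP, in electronic energy in the gas phase, moves the barrier, counted from the reactant at its lowest located minimum, by 0.3 kcal/mol, which counts as about the same. Next, going from B3LYP-D3(BJ)/def2-SVP to M06-2X/def2-TZVP//B3LYP-D3(BJ)/def2-SVP, in electronic energy in the gas phase, lowers the barrier, counted from the reactant at its lowest located minimum, by 2.3 kcal/mol. Then going from B3LYP-D3(BJ)/def2-SVP to ωB97X-D/def2-SVP//B3LYP-D3(BJ)/def2-SVP, in electronic energy in the gas phase, raises the barrier, counted from the reactant at its lowest located minimum, by 5.8 kcal/mol.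

Where does the step lead? The step costs a 25.4 kcal/mol reaction energy in electronic energy between the minima at the two ends of the path at ωB97M-V/def2-TZVP//B3LYP-D3(BJ)/def2-SVP in the gas phase. The geometry's level reports a 34.9 kcal/mol reaction energy in electronic energy between the minima at the two ends of the path at B3LYP-D3(BJ)/def2-SVP in the gas phase. The separated products show a 27.2 kcal/mol reaction energy in electronic energy between the separate, relaxed molecules of the two sides at ωB97M-V/def2-TZVP//B3LYP-D3(BJ)/def2-SVP in the gas phase. The blind forecast of 8.0 kcal/mol for the reaction energy in electronic energy between the separate, relaxed molecules of the two sides at ωB97M-V/def2-TZVP//B3LYP-D3(BJ)/def2-SVP in the gas phase was 19.2 kcal/mol too low.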